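The forecaster thought at once of the atoms through which two molecules would join. The drawn change is `C[C:9](C)=[CH:1][CH:4]=[O:5].CS/[CH:3]=[CH:7]/C>>CS[C@@H:3]1[O:5][CH:4]=[CH:1][C:9](C)(C)[C@H:7]1C`. As drawn, from left to right, this step is a hetero-Diels-Alder reaction of a heterodiene with an alkene. The donor group on the alkene sits under the heterodiene's two inner atoms, and the group on the alkene's other carbon points away from them. Partner A is `C[C:9](C)=[CH:1][CH:4]=[O:5]`, which bears C1, C4, O5 and C9, and partner B is `C/[CH:7]=[CH:3]/SC`, which bears C3 and C7. In partner A, C9 carries two methyl groups and is joined to C1, and C4 carries the oxygen O5. In partner B, C3 carries the methylthio group and C7 carries a methyl group. Two bonds form: C9-C7 and O5-C3. The ring of the drawn product holds six atoms: C3, O5, C4, C1, C9 and C7. C1-C4 rises to a double bond. C9-C1 drops to a single bond, C4-O5 drops to a single bond and C7-C3 drops to a single bond.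

From these structures the forecaster reasoned that partner A would be electron-poor because of its carbonyl. It reasoned that partner B would be electron-rich because the sulfur lone pair should push density onto C7. The polar match should then pair nucleophilic C7 with electrophilic C9 and should pair O5 with C3. The forecaster expected C9-C7 to run ahead of O5-C3. The forecaster argued that sulfur could hold positive charge on C3 and that this would allow O5-C3 to lag. Sulfur was thought to be a weaker donor than oxygen, so the polarization should stay moderate and C9-C7 should still lead. The two methyl groups on C9 should push the C9-C7 distance outward, and the forecaster reasoned that they would also raise the barrier. The forecaster argued that the free energy from separated molecules should carry an entropic penalty for bringing two species together. The forecaster pictured both forming bonds as still long, and it concluded that the transition state should sit early.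

The calculation finds a saddle point with a single imaginary frequency of 423i cm-1. How high does that saddle point stand? Unless something else is named, barriers are counted from the separated molecules and given in free energy (harmonic, 1 atm), in the gas phase, at ωB97M-V/def2-TZVP//B3LYP-D3(BJ)/def2-SVP. The climb comes out as a 41.0 kcal/mol barrier at ωB97M-V/def2-TZVP//B3LYP-D3(BJ)/def2-SVP in the gas phase, in free energy (harmonic, 1 atm), above the separated molecules. The blind forecast of 33.0 kcal/mol for the barrier in free energy (harmonic, 1 atm) above the separated molecules at ωB97M-V/def2-TZVP//B3LYP-D3(BJ)/def2-SVP in the gas phase turned out 8.0 kcal/mol too low. The step as a whole has a -6.7 kcal/mol reaction energy at ωB97M-V/def2-TZVP//B3LYP-D3(BJ)/def2-SVP in the gas phase, in free energy (harmonic, 1 atm), between the separate, relaxed molecules of the two sides.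

How far apart are the reacting atoms at the saddle point? The carbon-carbon contact shows C9-C7 measuring 1.90 Å at the transition state. The forecast of 2.25 Å for C9-C7 turned out 0.35 Å too long. The carbon-oxygen contact shows O5-C3 measuring 2.44 Å. The forecast of 2.55 Å for O5-C3 turned out 0.11 Å too long, which counts as a hit. The drawn ring then has C9-C7 measuring 1.56 Å at the product end of the path and O5-C3 measuring 1.43 Å.

Which orbitals face each other across the two partners? The calculation places the HOMO of partner B at -5.6 eV at B3LYP-D3(BJ)/def2-SVP and the LUMO of partner A at -1.7 eV at B3LYP-D3(BJ)/def2-SVP. For the opposite pairing it places the HOMO of partner A at -6.8 eV at B3LYP-D3(BJ)/def2-SVP and the LUMO of partner B at 0.2 eV at B3LYP-D3(BJ)/def2-SVP. The gap from the HOMO of partner B to the LUMO of partner A at B3LYP-D3(BJ)/def2-SVP, 3.9 eV, is smaller than the gap from the HOMO of partner A to the LUMO of partner B at B3LYP-D3(BJ)/def2-SVP, 6.9 eV.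

Charges are IAO charges and bond orders are Wiberg bond orders in the IAO basis, at B3LYP-D3(BJ)/def2-SVP. How much charge passes between the partners at the saddle point? Partner B has given up 0.31 e of charge at the transition state, and partner A has taken up 0.31 e of charge at the transition state. How far have the bonds come? The bond order of C9-C7 at the transition state, 0.59, is larger than that of O5-C3, 0.18. C9-C7 has made 61% of its change in bond order at the transition state, and O5-C3 has made 20% of its change in bond order. Of the stretching of the two forming bonds in the imaginary mode, C9-C7 makes up 83%. Within partner A the saddle point carries a C1-C4 bond order of 1.42 at the transition state, a C9-C1 bond order of 1.23 and a C4-O5 bond order of 1.49. The alkene bond of partner B has a C7-C3 bond order of 1.32. Along the path C9-C7 changes before O5-C3, and the path has a single stage. The two forming bonds share a synchronicity of 0.49 at the transition state. On average the two forming bonds stand at 40% of their change in bond order at the transition state. The blind forecast that the transition state would be early does not hold: the transition state is central.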